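`N#Cc1cccc([C@@H:2]2[CH:4]=[CH:3][O:1]2)c1`

One bond has to be broken, O1-C2, and no pair of atoms that is unbonded in the reactant becomes bonded in the product: `N#Cc1cccc([C@@H:2]2[CH:4]=[CH:3][O:1]2)c1>>N#Cc1cccc(/[CH:2]=[CH:4]\[CH:3]=[O:1])c1`. In the same step, O1-C3 rises to a double bond, C4-C2 rises to a double bond, and C3-C4 drops to a single bond. The reactant, `N#Cc1cccc([C@@H]2C=CO2)c1`, contains a four-membered ring of one oxygen atom and three carbon atoms, with one carbon-carbon double bond in the ring. With labels it is `N#Cc1cccc([C@@H:2]2[CH:4]=[CH:3][O:1]2)c1`, and read round the ring the atoms run O1, C2, C4, C3 and back to O1. C2 is the saturated ring carbon: it carries one hydrogen and an aryl group, and as drawn it is a stereocentre. C3 and C4 are the two alkene carbons of the ring, each with one hydrogen; C3 is attached to O1, and C4 is attached to C2. The aryl group is a benzene ring with a cyano group meta to the point of attachment, and it is the one substituent on the four-membered ring apart from the hydrogens. The product, `N#Cc1cccc(/C=C\C=O)c1`, is an open-chain unsaturated aldehyde, labelled `N#Cc1cccc(/[CH:2]=[CH:4]\[CH:3]=[O:1])c1`. Its chain runs C2, C4, C3, O1. O1 is now the terminal aldehyde oxygen, and C3 is the aldehyde carbon with its hydrogen. C2 keeps the aryl group and its hydrogen, but as an alkene carbon it is no longer a stereocentre. C4 keeps its hydrogen. The alkene is drawn Z, with the aryl group on C2 and the aldehyde carbon C3 on the same side. The benzene ring and the cyano group appear unchanged in the product, still meta to each other.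

For this reaction's class there is a card, counted over 30 reactions that we computed ourselves; as drawn, each is a four-electron ring opening of a 2H-oxete, and each has a path that joins its two ends; all of them have an aryl or hetaryl group as their varied group. Energies are electronic energies at ωB97M-V/def2-TZVP//B3LYP-D3(BJ)/def2-SVP in the gas phase; a barrier counts from the minimum at the reactant end of the path. The card's median barrier is 29.4 kcal/mol, and eight of ten of its barriers lie between 26.4 kcal/mol and 31.3 kcal/mol. How far such an estimate carries, the members show: left out in turn and given the median of the others, they are missed by 1.8 kcal/mol on the mean; for 53% of them the estimate lies within two kcal/mol. This reaction's own estimate, made without it, is 29.3 kcal/mol. The barrier from the calculation itself is 30.0 kcal/mol. Among the card's barriers this one lies inside the span that holds eight of ten. The estimate is 0.7 kcal/mol too low; this miss is smaller than the card's mean error, 1.8 kcal/mol. At the saddle point, for O1-C2 eight of ten of the card's reactions have 2.04 Å to 2.08 Å, the card estimates 2.06 Å, and the calculation gives 2.06 Å. As judged by how far its bonds have changed, the saddle point is central.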